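Look at the ring of five reacting atoms at the transition state, and read it from the reaction as drawn: `CC(C)[N:6]=[N+:4]=[N-:8].C[C:5](C)=[CH2:7]>>CC(C)[N:6]1[N:4]=[N:8][C:5](C)(C)[CH2:7]1`. Which atoms are they? Three come from the azide, `CC(C)[N:6]=[N+:4]=[N-:8]`: N6, which carries the isopropyl group, then the central N4, then the terminal N8. Two come from the alkene, `C[C:5](C)=[CH2:7]`: C5, which carries two methyl groups, and C7, the methylene end.

Now read the formal charges. N4 bears a plus charge and N8 a minus charge, and the azide as a whole is neutral. The alkene bears none.

What must happen for a ring to close? Each end of the three-nitrogen chain needs a carbon. N6 bonds to the methylene end, so N6-C7 forms. N8 bonds to the carbon with the two methyl groups, so N8-C5 forms. That makes two new bonds, both of them single bonds from nitrogen to carbon.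

Which bonds give way? N6-N4 is drawn double in the azide, and it drops to a single bond. C7-C5 is the double bond of the alkene, and it drops to a single bond as well. N4-N8 is drawn double on both sides of the arrow, and the formal charges on N4 and N8 are absent from the product.

Where does that leave you? The product is `CC(C)[N:6]1[N:4]=[N:8][C:5](C)(C)[CH2:7]1`, a ring of five atoms: read it round as N6, N4, N8, C5, C7 and back to N6. The isopropyl group stays on N6, which now has three single bonds. Both methyl groups stay on C5. C7 is a methylene group between N6 and C5, and N4-N8 is the one double bond in the ring. How high is the barrier on the way there?

No structure was relaxed in a solvent: each number there rests on single points at the gas-phase geometries and is set against the gas phase; energies are electronic, at B3LYP-D3(BJ)/def2-SVP, the barrier counted from the complex of the two partners; 0.5 kcal/mol or less counts as about the same. The calculation finds a barrier of 20.1 kcal/mol in the gas phase. For acetonitrile, the conductor-like model raises the barrier by 0.7 kcal/mol; SMD raises it by 0.3 kcal/mol: the second counts as about the same as in the gas phase. For toluene, the conductor-like model raises the barrier by 0.4 kcal/mol; SMD lowers it by 0.2 kcal/mol: both count as about the same as in the gas phase. In the conductor-like model the barrier comes out about the same in acetonitrile and in toluene: 0.3 kcal/mol apart. The charges are IAO charges. The labelled atoms, as drawn, are N6, N4 and N8 of the azide and C5 and C7 of the alkene: at them N6-C7 and N8-C5 form, while N6-N4 and C7-C5 drop to single bonds. The labelled atoms bear 0.35 e less charge, whatever its sign, at the transition state than at the reactant end of the path. In every 100 of the 7,221 steps computed alike whose labelled atoms bear over 0.10 e less charge, signs aside, at the transition state, acetonitrile in the conductor-like model lowers the barrier in 31, raises it in 32 and leaves it about the same in 37: this step belongs to the 32 with the higher barrier; in SMD acetonitrile leaves this step's barrier about the same.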